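What did the forecaster have to work with? It had the structures, the bonds that change, the level and the medium. It lacked every number of the calculation. So put yourself in that seat, with the drawing and nothing else. Here is the step as drawn: `CO[C:1]1=[C:9](C)[C@H:10]2[C:3](=O)[O:7][C@:5]1(C(F)(F)F)[CH:8]=[CH:2]2>>O=[C:3]=[O:7].CO[c:1]1[c:5](C(F)(F)F)[cH:8][cH:2][cH:10][c:9]1C`. As drawn, from left to right, this step is a retro-Diels-Alder loss of carbon dioxide from the bicyclic adduct of a 2-pyrone and an alkyne.

Read the drawing atom by atom. C3 carries the carbonyl oxygen and is bonded to C10 and to O7, and O7 is bonded to C5, so C3 and O7 form a bridge between C10 and C5. The methoxy group stands on C1, the methyl group on C9 and the trifluoromethyl group on C5. The two bonds that break are C10-C3 and C5-O7. Loss of that bridge leaves carbon dioxide and a benzene ring bearing the three groups.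

What should happen on the way there? The forecaster judged the carbon-oxygen bond to be the weaker of the two. It reasoned that O7 would be a good leaving partner, so C5-O7 should be the longer bond at the transition state. The forecaster expected both bonds to be stretched well beyond normal single bonds. It thought the trifluoromethyl group on C5 would temper the gap between them. The forecaster argued that the methoxy and methyl groups would donate electron density into the new ring and lower the barrier a little. It expected a step within thermal reach but not a spontaneous one. The forecaster reasoned that a strongly downhill product side should rule out a late transition state; it concluded that the transition state would be central.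

Now open the calculation, and begin with the geometry. Take the carbon-carbon bond of the bridge. The calculation has C10-C3 measuring 1.55 Å at the reactant end of the path, then C10-C3 measuring 1.73 Å at the transition state. The forecast of 2.15 Å for C10-C3 was 0.42 Å too long.

Next, the carbon-oxygen bond. The optimised structures show C5-O7 measuring 1.46 Å at the reactant end of the path, then C5-O7 measuring 1.92 Å at the transition state. The forecast of 2.25 Å for C5-O7 was 0.33 Å too long.

How high is the climb? The level is PBE0-D3(BJ)/def2-TZVP//B3LYP-D3(BJ)/def2-SVP in the gas phase and the energies are given in free energy (harmonic, 1 M), unless something else is named; a barrier is counted from the minimum at the reactant end of the path. For this step the calculation gives a barrier in free energy (harmonic, 1 M) above the minimum at the reactant end of the path at PBE0-D3(BJ)/def2-TZVP//B3LYP-D3(BJ)/def2-SVP in the gas phase that comes to 15.9 kcal/mol. The blind forecast of 27.0 kcal/mol for the barrier in free energy (harmonic, 1 M) above the minimum at the reactant end of the path at PBE0-D3(BJ)/def2-TZVP//B3LYP-D3(BJ)/def2-SVP in the gas phase was 11.1 kcal/mol too high.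

And across the whole step? The two ends of the path are separated by a reaction energy of -54.8 kcal/mol in free energy (harmonic, 1 M) between the minima at the two ends of the path at PBE0-D3(BJ)/def2-TZVP//B3LYP-D3(BJ)/def2-SVP in the gas phase.

Now you can ask how far each bond has come at the saddle point. By bond order is meant the Wiberg bond order in the IAO basis, by charge the IAO charge, at B3LYP-D3(BJ)/def2-SVP. In the bridge you find C10-C3 with a bond order of 0.67 at the transition state and C5-O7 with a bond order of 0.44. In the ring you find C2-C8 with a bond order of 1.71 and C9-C1 with a bond order of 1.60, along with C8-C5 with a bond order of 1.16. What about progress along the way? C10-C3 has covered 27% of the way to its product bond order, and C5-O7 has covered 50% of the way to its product bond order. Along the path C5-O7 changes before C10-C3. On average the two breaking bonds stand at 39% of their change in bond order at the transition state. The blind forecast that the transition state would be central does not hold: the transition state is early.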